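What could the forecaster see? The structures, the bonds that change, the level and the medium. What could it not see? Any number from the calculation.

I start with the drawing: `COC[CH2:9][OH:4].Clc1ccc([N:6]=[CH2:3])cc1>>COC[CH:9]=[O:4].Clc1ccc([NH:6][CH3:3])cc1`. The step drawn here, read from left to right, is an uncatalysed transfer of two hydrogens from an alcohol to an imine. Partner A is `COC[CH2:9][OH:4]`, which bears H9, H4, O4 and C9, and partner B is `[CH2:3]=[N:6]c1ccc(Cl)cc1`, which bears C3 and N6.

I read the structures first. C9 bears H9, O4 and a methoxymethyl group. O4 bears H4. C3 is double-bonded to N6, and N6 sits on a benzene ring with chlorine opposite it. H9-C9 breaks and O4-H4 breaks. H9-C3 forms and H4-N6 forms. C9-O4 rises to a double bond. C3-N6 drops to a single bond.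

Now the forecaster's reasoning. The forecaster reasoned that one neutral step would have to carry the whole redox event. It judged that such a step should be intrinsically costly. It expected the carbon-hydrogen bond at C9 to be largely broken at the top of the climb. It thought the ether oxygen would slightly disfavour positive character at C9. It reasoned that the chlorine would make N6 a somewhat poorer proton acceptor. It reasoned that the chlorine would make C3 a somewhat better hydride acceptor. From this it guessed a value for the barrier.

It expected the hydride motion to be the more advanced one. It expected the proton motion to lag. H4 should stay closer to O4 than to N6. H4 should still be clearly shared. It guessed a length for the stretched O4-H4 bond. It guessed another for the forming H4-N6 bond. The forecaster judged that both hydrogens would stand roughly midway. It expected nearly balanced energetics. It concluded that the transition state should sit centrally on the path.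

Now the calculation. The saddle point carries a single imaginary frequency of 1220i cm-1. The path has a single stage.

How high is it? The setting, unless another is named: electronic energy, ωB97M-V/def2-TZVP//B3LYP-D3(BJ)/def2-SVP, the gas phase, with a barrier measured from the complex of the two partners. In the calculation, on the geometries optimised at B3LYP-D3(BJ)/def2-SVP, the saddle point's and those of the minima on both sides, the barrier in electronic energy above the complex of the two partners in the gas phase comes to 26.9 kcal/mol at B3LYP-D3(BJ)/def2-SVP, 30.6 kcal/mol at B3LYP/6-31G(d), 28.7 kcal/mol at B3LYP-D3(BJ)/6-31G(d), 32.9 kcal/mol at M06-2X/6-31G(d) and 33.4 kcal/mol at ωB97M-V/def2-TZVP. The blind forecast of 32.0 kcal/mol for the barrier in electronic energy above the complex of the two partners at ωB97M-V/def2-TZVP//B3LYP-D3(BJ)/def2-SVP in the gas phase lies 1.4 kcal/mol under the calculated value and counts as a hit.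

Where does that energy go? The electronic distortion energy of partner B at B3LYP-D3(BJ)/def2-SVP in the gas phase, 6.9 kcal/mol, is smaller than that of partner A, 56.2 kcal/mol. Against that stands an electronic interaction energy of -45.5 kcal/mol between the two distorted partners at the transition state at B3LYP-D3(BJ)/def2-SVP in the gas phase.

Now the bonds, one at a time. I begin on the oxygen. The optimised path runs from O4-H4 measuring 0.98 Å at the reactant end of the path to O4-H4 measuring 1.31 Å at the transition state. The forecast of 1.15 Å for O4-H4 is 0.16 Å shorter than the calculated value.

The same hydrogen lands on N6. The optimised structures have H4-N6 measuring 1.01 Å at the product end of the path and H4-N6 measuring 1.18 Å at the transition state. The forecast of 1.30 Å for H4-N6 is 0.12 Å longer than the calculated value.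

The carbon side remains to be read. The saddle point shows H9-C9 measuring 1.27 Å and H9-C3 measuring 1.51 Å.

Lengths need a common scale. The charges are IAO charges and the bond orders are of Wiberg's kind, in the IAO basis, at B3LYP-D3(BJ)/def2-SVP. On that scale, the bond order of H9-C9 at the transition state, 0.58, is larger than that of O4-H4, 0.33. Likewise, the bond order of H9-C3 at the transition state, 0.34, is smaller than that of H4-N6, 0.55. The carbon-oxygen and carbon-nitrogen bonds show a bond order of 1.27 for C9-O4 at the transition state and a bond order of 1.42 for C3-N6.

How far has each bond travelled? O4-H4 has covered 58% of the way to its product bond order, and H4-N6 has covered 57% of the way to its product bond order. H9-C9 has covered 38% of the way to its product bond order, and H9-C3 has covered 36% of the way to its product bond order. H9-C9 is thus less broken than the forecaster expected. The guess that the hydride would lead and the proton lag does not hold: the proton is further along. On average the four forming and breaking bonds stand at 47% of their change in bond order. I also note a synchronicity of 0.86 at the transition state.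

And the look of the saddle point? The blind forecast that the transition state would be central holds: the saddle point is central.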